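In `c1ccc(/[CH:5]=[CH:4]/[O:2][CH2:3][C:1]#[CH:7])cc1>>c1ccc([C@H:5]([CH:7]=[C:1]=[CH2:3])[CH:4]=[O:2])cc1`, C5-C7 is the bond to be made and O2-C3 the bond to be broken. The step drawn here, read from left to right, is a propargyl Claisen-type [3,3]-sigmatropic rearrangement to an allene. The reactant is an ether whose oxygen, O2, carries two different carbon groups. On one side stands C4, with one hydrogen, joined by a double bond to C5, which bears one hydrogen and the phenyl ring; the phenyl ring and O2 lie trans across C5-C4. On the other side stands the methylene carbon C3, joined to C1, and C1 is tied by a triple bond to the terminal carbon C7, which carries one hydrogen. The atoms C5, C4, O2, C3, C1 and C7 form an open chain, and the new bond joins its two ends. The product is an aldehyde with C4 as its carbonyl carbon. C4-O2 rises to a double bond, and C5-C4 drops to a single bond. C3-C1 rises to a double bond, and C1-C7, triple in the reactant, is a double bond in the product. C3, C1 and C7 make up the allene, with C3 as its methylene end. C5 in the product carries hydrogen, the phenyl ring, the aldehyde carbon C4 and the allene carbon C7, and it is drawn with one configuration. All energies are electronic energies in the gas phase; both levels are run on one set of geometries, from B3LYP-D3(BJ)/def2-SVP; each reaction energy is taken between the reactant and the product, each at its lowest located minimum. For this step the calculation gives a reaction energy of -16.4 kcal/mol at M06-2X/def2-TZVP and of -20.2 kcal/mol at ωB97M-V/def2-TZVP; that is a shift of -3.8 kcal/mol. Within the class, over 197 counted steps, the median shift is -3.1 kcal/mol and eight of ten fall between -3.8 kcal/mol and -2.7 kcal/mol; among those counted, this step lies at the lower end of that span. As to a further step of the class, take 3.1 kcal/mol off the value at M06-2X/def2-TZVP, and the result estimates its reaction energy at ωB97M-V/def2-TZVP, with a margin of 0.7 kcal/mol (how far the span above reaches from its median); it is the shift's spread that the margin measures: how near either level comes to the true value is another matter. For this step the rule yields -16.4 kcal/mol less 3.1 kcal/mol, that is -19.5 kcal/mol; at ωB97M-V/def2-TZVP the calculation gives -20.2 kcal/mol; the difference, 0.7 kcal/mol, is inside the margin.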